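The methoxy member: `CO[C@@H]1[C@@H](C=O)[C@H:7]2[N:5]=[N:2][C@@H:1]1[CH:9]=[N:8]2>>CO[C@@H]1[C@@H](C=O)[CH:7]=[N:8][CH:9]=[CH:1]1.[N:2]#[N:5]`

The ethyl member: `CC[C@@H]1[C@@H](C=O)[C@H:7]2[N:5]=[N:2][C@@H:1]1[CH:9]=[N:8]2>>CC[C@@H]1[C@@H](C=O)[CH:7]=[N:8][CH:9]=[CH:1]1.[N:2]#[N:5]`

The two reactions shown share their class: either one, taken from left to right as drawn, is a retro-Diels-Alder loss of dinitrogen from the bridged adduct of an azine and an alkene or allene.

What stays the same in the methoxy member and the ethyl member is the reacting core. On the left-hand side of each stands one bicyclic molecule whose bridgehead carbons, C1 and C7, are joined by three bridges of two atoms: N2 and N5, C9 and N8, and two saturated ring carbons, of which the one bonded to C7 carries a formyl group. On the right-hand side of each stand two molecules: dinitrogen, made of N2 and N5, and a six-membered ring holding N8 as its one nitrogen atom. The bonds C1-N2 and N5-C7 are gone on that side. N2-N5 is a double bond on the left and a triple bond on the right; C1-C9 and C7-N8 are single bonds on the left and double bonds on the right; N8-C9 is a double bond on the left and a single bond on the right. The one group that differs stands on the saturated ring carbon bonded to C1: a methoxy group, attached through its oxygen, in the methoxy member, and an ethyl group in the ethyl member. On both sides of each reaction, this group sits next to C1, an atom whose bonds change.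

Only the level changes; the reaction energies stay electronic and in the gas phase; the structures of reactants and products were optimised once, at B3LYP-D3(BJ)/def2-SVP, and both levels use them; for both members the reaction energy is taken between the separate, relaxed molecules of the two sides, right-hand side less left-hand side; two reaction energies within 1.0 kcal/mol of each other are too close to call; otherwise the more negative one is named as the lower.

The methoxy member has a reaction energy of -34.2 kcal/mol at M06-2X/def2-TZVP, the ethyl member one of -33.5 kcal/mol: a difference of 0.7 kcal/mol, too close to call.

The reaction energies at ωB97M-V/def2-TZVP are -32.2 kcal/mol (the methoxy member) and -31.1 kcal/mol (the ethyl member), so that the methoxy member lies 1.1 kcal/mol lower.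

Subtracting the methoxy member's reaction energy from the ethyl member's gives the energy of a formal exchange: the ethyl member's reaction forwards, the methoxy member's backwards.

The methoxy member's reaction energy shifts by +2.0 kcal/mol between M06-2X/def2-TZVP and ωB97M-V/def2-TZVP; the ethyl member's shifts by +2.4 kcal/mol; the difference between the two changes by 0.4 kcal/mol, from +0.7 kcal/mol to +1.1 kcal/mol.

From 385 reactions of this class 416 pairs were formed and counted: a pair's difference changes by a median of 0.2 kcal/mol, against 2.0 kcal/mol for a reaction energy alone, both as sizes; in eight pairs out of ten the change is 0.3 kcal/mol or less; 201 pairs can be ranked at M06-2X/def2-TZVP, and at ωB97M-V/def2-TZVP the ranking is unchanged in 183, reversed in none and lost, as too close, in 18; the pairs counted for the class include this pair.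

If a further pair from the class is to be judged, the difference at M06-2X/def2-TZVP is kept as the estimate at ωB97M-V/def2-TZVP, with 0.3 kcal/mol either way covering eight cases out of ten; the lower member stays the lower in 183 of 201 pairs that can be ranked; one reaction energy alone shifts by 2.0 kcal/mol in the median, at least double the 0.2 kcal/mol of a difference; the 0.3 kcal/mol reflects how the differences scatter, not how accurate either level is.

For this pair the rule is off by 0.4 kcal/mol, a miss outside the 0.3 kcal/mol that covers eight pairs in ten; at M06-2X/def2-TZVP no lower member can be named, while at ωB97M-V/def2-TZVP the methoxy member lies lower.

How often such an estimate holds was counted on some computed cases of the class; for further cases it may hold less often.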